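Which bonds have to be made, and which broken? Look at the reaction as drawn, `CC[C:1]#[N+:2][CH2-:6].CC(=O)OC[C:7]#[C:3]C>>CC[C:1]1=[N:2][CH2:6][C:3](C)=[C:7]1COC(C)=O`, and read the labels with me. Two bonds form: C1-C7 joins the nitrile carbon to one end of the alkyne, and C6-C3 joins the methylene end of the ylide to the other end. None of the bonds breaks outright. The triple bonds C7-C3 and C1-N2 end up as double bonds. The product, `CC[C:1]1=[N:2][CH2:6][C:3](C)=[C:7]1COC(C)=O`, holds a ring of five atoms. What does the new ring carry? C1 keeps its ethyl group, C3 its methyl group, and C7 the methylene that bears the ester group. The step drawn here, read from left to right, is a 1,3-dipolar cycloaddition of a nitrile ylide to an alkyne.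

Where do the structures come from? The saddle point and the minima on both sides were optimised at B3LYP-D3(BJ)/def2-SVP in the gas phase, and every other level you meet here is a single point on those same geometries. That leaves you with open questions. What does each other level do to the barrier? How high is the barrier at each level? And what separates the two ends of the step? Unless the sentence names something else, read every energy as electronic energy at B3LYP-D3(BJ)/def2-SVP in the gas phase and every barrier as measured from the separated molecules.

Take the shifts before the barriers themselves. Begin with the level that shares its first name with the geometry's own: going from B3LYP-D3(BJ)/def2-SVP to B3LYP/6-31G(d)//B3LYP-D3(BJ)/def2-SVP, in electronic energy in the gas phase, raises the barrier, counted from the separated molecules, by 4.7 kcal/mol. Now leave that name behind: going from B3LYP-D3(BJ)/def2-SVP to M06-2X/6-311+G(d,p)//B3LYP-D3(BJ)/def2-SVP, in electronic energy in the gas phase, raises the barrier, counted from the separated molecules, by 2.2 kcal/mol. What about the next name in line? Here, going from B3LYP-D3(BJ)/def2-SVP to PBE0-D3(BJ)/def2-TZVP//B3LYP-D3(BJ)/def2-SVP, in electronic energy in the gas phase, moves the barrier, counted from the separated molecules, by 0.4 kcal/mol: the two values count as about the same. Two levels remain. For the one on the same basis set as the level just named, going from B3LYP-D3(BJ)/def2-SVP to ωB97M-V/def2-TZVP//B3LYP-D3(BJ)/def2-SVP, in electronic energy in the gas phase, raises the barrier, counted from the separated molecules, by 2.6 kcal/mol. For the other one, going from B3LYP-D3(BJ)/def2-SVP to ωB97X-D/6-311+G(d,p)//B3LYP-D3(BJ)/def2-SVP, in electronic energy in the gas phase, raises the barrier, counted from the separated molecules, by 2.9 kcal/mol.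

You have the shifts; now for the heights, in the same order. Level after level on the same structures (the saddle point and the minima on both sides, from B3LYP-D3(BJ)/def2-SVP), the barrier in electronic energy above the separated molecules in the gas phase reads 5.1 kcal/mol at B3LYP-D3(BJ)/def2-SVP, 9.8 kcal/mol at B3LYP/6-31G(d), 7.3 kcal/mol at M06-2X/6-311+G(d,p), 5.5 kcal/mol at PBE0-D3(BJ)/def2-TZVP, 7.7 kcal/mol at ωB97M-V/def2-TZVP and 8.0 kcal/mol at ωB97X-D/6-311+G(d,p).

One question is left: what separates the two ends of the step? For the whole step, the calculation gives you a reaction energy that comes to -95.6 kcal/mol between the separate, relaxed molecules of the two sides, in electronic energy at B3LYP-D3(BJ)/def2-SVP in the gas phase. Next to it stands a reaction energy that comes to -89.8 kcal/mol between the separate, relaxed molecules of the two sides, in electronic energy at B3LYP/6-31G(d)//B3LYP-D3(BJ)/def2-SVP in the gas phase. Then you meet a reaction energy that comes to -95.5 kcal/mol between the separate, relaxed molecules of the two sides, in electronic energy at M06-2X/6-311+G(d,p)//B3LYP-D3(BJ)/def2-SVP in the gas phase. The next level in line brings a reaction energy that comes to -100.6 kcal/mol between the separate, relaxed molecules of the two sides, in electronic energy at PBE0-D3(BJ)/def2-TZVP//B3LYP-D3(BJ)/def2-SVP in the gas phase. Of the two levels left, one gives a reaction energy that comes to -98.6 kcal/mol between the separate, relaxed molecules of the two sides, in electronic energy at ωB97M-V/def2-TZVP//B3LYP-D3(BJ)/def2-SVP in the gas phase. The other gives a reaction energy that comes to -99.5 kcal/mol between the separate, relaxed molecules of the two sides, in electronic energy at ωB97X-D/6-311+G(d,p)//B3LYP-D3(BJ)/def2-SVP in the gas phase.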